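What happens to the atoms when this small nitrile oxide meets the alkene with the nitro group, and what does the product look like?

Start with the drawing, `[CH:8]#[N+:3][O-:6].O=[N+]([O-])/[CH:2]=[CH:5]/C1CC1>>O=[N+]([O-])[C@H:2]1[O:6][N:3]=[CH:8][C@@H:5]1C1CC1`: a nitro group sits on C2, a cyclopropyl group sits on C5, and C8 carries one hydrogen. The step drawn here, read from left to right, is a 1,3-dipolar cycloaddition of a nitrile oxide to an alkene.

The left side holds two molecules. The nitrile oxide `[CH:8]#[N+:3][O-:6]` is a three-atom chain in which C8 is triple-bonded to N3, N3 carries a formal positive charge and O6 a formal negative charge. The alkene `O=[N+]([O-])/[CH:2]=[CH:5]/C1CC1` has its double bond between C2 and C5, each of these carbons bears one hydrogen, and the nitro and cyclopropyl groups stand trans across that double bond. The right side holds one molecule, `O=[N+]([O-])[C@H:2]1[O:6][N:3]=[CH:8][C@@H:5]1C1CC1`, with a five-membered ring running through C2, O6, N3, C8 and C5. Two bonds are new: C8-C5 forms between the carbon end of the chain and the cyclopropyl-bearing carbon, and O6-C2 forms between the oxygen end and the nitro-bearing carbon. The double bond of the alkene is gone: C5-C2 drops to a single bond. C8-N3 is a double bond in the product, and the formal charges on N3 and O6 are gone. C2 and C5 are stereocentres in the product, both drawn with a defined configuration.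

The comparison is of electronic energies in the gas phase; a reaction energy is the difference between the separate, relaxed molecules of the two sides; the geometries come from B3LYP-D3(BJ)/def2-SVP and stay the same at both levels. For this step the calculation gives a reaction energy of -33.8 kcal/mol at B3LYP/def2-SVP and of -39.5 kcal/mol at B3LYP-D3(BJ)/def2-SVP: the reaction energy shifts by -5.7 kcal/mol. For this class (1,539 counted steps), the same change of level shifts the reaction energy by -7.3 kcal/mol in the median, by -8.8 kcal/mol to -5.9 kcal/mol in eight of ten; this step, one of those counted, lies over that span. For a further step of this class, the reaction energy at B3LYP-D3(BJ)/def2-SVP is estimated as the one at B3LYP/def2-SVP less 7.3 kcal/mol, usually to within 1.5 kcal/mol (how far the span above reaches from its median); the margin is on the shift between the two levels alone, not on how accurate either level is. For this step the rule yields -33.8 kcal/mol less 7.3 kcal/mol, that is -41.1 kcal/mol, against -39.5 kcal/mol at B3LYP-D3(BJ)/def2-SVP; the difference, 1.6 kcal/mol, is outside the margin.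

How often such an estimate holds was counted on some computed cases of the class; for further cases it may hold less often.

With the geometries unchanged, a better level, ωB97M-V/def2-TZVP, gives this step a reaction energy of -47.1 kcal/mol.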